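Which bonds have to be made here, and which have to be broken? You can read that off the reaction as drawn: `Cl[C:7]1=[CH:2][CH:5]=[CH:9]C1.N#C[C:4]#[C:1]C#N>>N#C[C:4]1=[C:1](C#N)[C@@H:9]2C[C@@:7]1(Cl)[CH:2]=[CH:5]2`. The step drawn here, read from left to right, is a Diels-Alder reaction with an alkyne as the dienophile.

Two bonds form, C7-C4 and C9-C1. And what is broken? Look closely and you find that no bond is lost outright; what changes is the order of bonds already in place. C4-C1, the triple bond of the alkyne, drops to a double bond. In the ring, C7-C2 and C5-C9 each drop to a single bond, while C2-C5, drawn single on the left of the arrow, rises to a double bond.

What are the molecules that carry these bonds? On the left you have two partners. One is a five-membered carbon ring with two conjugated double bonds and one chlorine. The other is an alkyne with a cyano group at each end. What sits at the four atoms that take up the new bonds? C7 carries the chlorine, C9 a hydrogen, and C4 and C1 a cyano group each. And on the right of the arrow? You find one bicyclic molecule: a six-membered carbon ring spanned by a single methylene bridge, with C7 and C9 as its bridgeheads.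

Geometries, harmonic frequencies and energies are all computed at B3LYP-D3(BJ)/def2-SVP in the gas phase; in this class two molecules become one; the two reaction energies told here are taken between the separate, relaxed molecules of the two sides, as the product side's energy less the reactant side's; 298.15 K, every species an ideal gas at 1 atm. A correction of +15.8 kcal/mol leads from this step's reaction energy of -37.8 kcal/mol in electronic energy to -22.0 kcal/mol in free energy. Two molecules end as one, so free motion has turned into vibration: the entropy term alone comes to +13.3 kcal/mol; zero-point energy and thermal enthalpy make up the other +2.5 kcal/mol of the correction. Across all classes, over 22,021 computed steps in which two molecules become one (none larger than 28 non-hydrogen atoms), the correction has a median of +18.1 kcal/mol, and four in five lie between +16.1 kcal/mol and +19.7 kcal/mol; for a step whose class is not counted, that gives: electronic reaction energy plus 18.1 kcal/mol, margin 2.0 kcal/mol. That count is mostly of cycloadditions, though, and a whole class of any kind can lie outside its margin, often at about 15 kcal/mol. The 121 steps counted for this class have their median correction at +16.6 kcal/mol, and four in five of the corrections lie between +15.6 kcal/mol and +19.0 kcal/mol; the step told here stands inside that range. To estimate the reaction energy in free energy of a further step of this class, add 16.6 kcal/mol to its electronic reaction energy and allow 2.4 kcal/mol, that range's farthest reach from its median; the two margins come from how far the corrections scatter; the error of the level itself is in neither. Here the rule by the count of molecules yields -19.7 kcal/mol and the calculation -22.0 kcal/mol: a gap of 2.3 kcal/mol, outside that rule's margin of 2.0 kcal/mol. The class's rule on this step: -37.8 kcal/mol plus 16.6 kcal/mol gives -21.2 kcal/mol, 0.8 kcal/mol from the computed -22.0 kcal/mol, inside the class's margin of 2.4 kcal/mol; on this step the class's rule is the closer of the two.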